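`Br[C:5]#[N+:8][O-:9].CCN(C)[C:3]#[N:4]`

A bromine atom sits on C5 of the nitrile oxide `Br[C:5]#[N+:8][O-:9]`, and C5 is bonded to N8, which carries O9. In the nitrile `CCN(C)[C:3]#[N:4]`, C3 bears an amine nitrogen with one ethyl and one methyl group on it, and N4 is the nitrile nitrogen at the end of the chain. The right side of the arrow is a single molecule, `CCN(C)[c:3]1[o:9][n:8][c:5](Br)[n:4]1`. The step drawn here, read from left to right, is a 1,3-dipolar cycloaddition of a nitrile oxide to a nitrile.

The nitrile oxide is drawn with a triple bond C5-N8, a formal plus charge on N8 and a formal minus charge on O9. The nitrile has its triple bond between C3 and N4 and no formal charges. The product is a five-membered ring running O9, N8, C5, N4, C3 and back to O9, with no formal charges. Two bonds are new on the product side: C5-N4 and O9-C3. No atom leaves its partner in this drawing. What is gone is the two triple bonds: C5-N8 and N4-C3 each appear as a double bond of the ring.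

Both levels are run on one set of geometries, from B3LYP-D3(BJ)/def2-SVP; each reaction energy is taken between the separate, relaxed molecules of the two sides; the energies are electronic, in the gas phase. For this step the calculation gives a reaction energy of -66.0 kcal/mol at B3LYP/def2-SVP and of -70.6 kcal/mol at B3LYP-D3(BJ)/def2-SVP; that is a shift of -4.6 kcal/mol. Among the 66 steps counted for this class, the shift has a median of -4.4 kcal/mol, eight of ten from -5.0 kcal/mol to -3.7 kcal/mol; this step, one of those counted, lies inside that span. On a further step of the class, take 4.4 kcal/mol off the value at B3LYP/def2-SVP, and the result estimates its reaction energy at B3LYP-D3(BJ)/def2-SVP, with a margin of 0.7 kcal/mol, that span's farthest reach from its median; what the margin covers is the shift's spread among the counted steps, not the error of either level. For this step the rule yields -66.0 kcal/mol less 4.4 kcal/mol, that is -70.4 kcal/mol; the calculation at B3LYP-D3(BJ)/def2-SVP has -70.6 kcal/mol, a gap of 0.2 kcal/mol, inside the margin.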